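Let me read the drawing before anything else: `O=[C:9]=[NH:3].CN[CH:2]([NH2:5])[CH3:1]>>O=[C:9]([NH2:3])[CH3:1].[H]/[N:5]=[CH:2]/NC`. The small partner is `[NH:3]=[C:9]=O`. C9 sits in the middle of it, with a double bond to oxygen and a double bond to N3. N3 carries one hydrogen of its own. The other partner is `CN[CH:2]([CH3:1])[NH2:5]`. C2 is its centre. C2 carries the methyl group C1, the amino nitrogen N5, a methylamino group and one hydrogen. N5 carries H5 and one further hydrogen. That is what sits on the reacting atoms.

Now I read the right side. There stands `[CH3:1][C:9]([NH2:3])=O`, where C9 holds oxygen, N3 and C1. Beside it stands `[H]/[N:5]=[CH:2]/NC`, where C2 holds the methylamino group and a double bond to N5. So the methyl group has moved from C2 to C9, and H5 has moved from N5 to N3.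

I write the changes down. C1-C9 forms. N3-H5 forms. C2-C1 breaks. N5-H5 breaks. C2-N5 rises to a double bond. C9-N3 drops to a single bond. Two bonds form and two break. I trace the ring: C1, C2, N5, H5, N3, C9, and back to C1. The reacting atoms form a ring of six atoms in the transition state. Bond orders are Wiberg bond orders in the IAO basis.

What would a blind forecast say? The forecaster reasoned from the structures that the methyl carbon would be the hard part. It reasoned that a carbon with no lone pair would transfer poorly through a cyclic transition state. The forecaster argued that C1 would have to be partly detached from C2 and partly attached to C9 at once. It reasoned that this crossing would carry the cost of the barrier. The hydrogen should be the easy part. It thought that N3 would be basic and that H5 would be small and mobile. The forecaster expected N3-H5 to form ahead of the loosening of N5-H5. Only then should the methyl group cross over to C9. The forecaster concluded that the path would run in two stages through one saddle. The forecaster judged that the saddle would lie late, with C2-C1 substantially broken there.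

Now I follow the path from the reactant end. What follows is electronic energy at B3LYP-D3(BJ)/def2-SVP in the gas phase wherever nothing else is named, with each barrier counted from the complex of the two partners. Where does the transition state lie? The transition state lies at 41% of the stretch of the path in which the bonds change. I look at the four bonds that form or break at that point. 41% into the stretch of the path in which the bonds change, the electronic energy at B3LYP-D3(BJ)/def2-SVP in the gas phase stands at 51.0 kcal/mol above the complex of the two partners; C1-C9 is 2.17 Å long (bond order 0.33), N3-H5 is 1.87 Å long (0.10), C2-C1 is 2.18 Å long (0.40), N5-H5 is 1.04 Å long (0.81). Which of them has moved furthest there? At the transition state, C2-C1 is further along than C1-C9, and at the transition state, N3-H5 is less advanced than C1-C9. The blind forecast that the transition state would be late does not hold: judged by how far the bond changes have come, the transition state is early.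

Now the height of that saddle. The calculation sets the climb at a barrier of 51.0 kcal/mol in electronic energy above the complex of the two partners at B3LYP-D3(BJ)/def2-SVP in the gas phase. Right beside it stands a barrier of 58.1 kcal/mol in electronic energy above the complex of the two partners at ωB97M-V/def2-TZVP//B3LYP-D3(BJ)/def2-SVP in the gas phase. For the figure itself, the blind forecast of 52.0 kcal/mol for the barrier in electronic energy above the complex of the two partners at B3LYP-D3(BJ)/def2-SVP in the gas phase was 1.0 kcal/mol too high, which counts as a hit.

Do the four bonds change together or one after the other? I take them one at a time. I start with the two carbon bonds. C2-C1 reaches half of its change at 35% of the stretch of the path in which the bonds change. C1-C9 reaches half of its change at 50% of that stretch. Then the two bonds to H5. N5-H5 reaches half of its change at 87% of that stretch. N3-H5 reaches half of its change at 88% of that stretch. Now the sequence across the ring. Along the path C2-C1 changes before N3-H5, and along the path N5-H5 lags behind C1-C9. So the blind forecast that the methyl group would cross over only after the hydrogen does not hold. As to the hydrogen, the blind forecast that N3-H5 would change before N5-H5 along the path does not hold: along the path N5-H5 and N3-H5 change together. The shape of the whole path comes next: the forecast that the path would run in two stages does not hold: the path has a single stage.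

One more look at the same four bonds, past the saddle. 99% into the stretch of the path in which the bonds change, the electronic energy at B3LYP-D3(BJ)/def2-SVP in the gas phase stands at 6.7 kcal/mol below the complex of the two partners; C1-C9 is 1.58 Å long (bond order 0.95), N3-H5 is 1.05 Å long (0.74), C2-C1 is 2.64 Å long (0.01), N5-H5 is 1.60 Å long (0.17). The point at 99% of that stretch is not the path's end: its energy stands 17.7 kcal/mol above the minimum at the product end of the path. The calculation gives a -24.4 kcal/mol reaction energy in electronic energy between the minima at the two ends of the path at B3LYP-D3(BJ)/def2-SVP in the gas phase.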